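The bonds to be made in `Clc1ccccc1[C:6]#[N+:5][O-:3].CS[C:1]#[C:8]C>>CS[c:1]1[o:3][n:5][c:6](-c2ccccc2Cl)[c:8]1C` are C6-C8 and O3-C1, and none is drawn as broken. C6, N5 and O3 are the three-atom unit of `[O-:3][N+:5]#[C:6]c1ccccc1Cl`, with the chlorophenyl group on C6. C1 and C8 are the alkyne carbons of `C[C:8]#[C:1]SC`, with the methylthio group on C1 and the methyl group on C8. The two new bonds close a five-membered ring of C1, O3, N5, C6 and C8. As drawn, from left to right, this step is a 1,3-dipolar cycloaddition of a nitrile oxide to an alkyne. How high does the saddle point lie, and what becomes of that height when the kind of energy or the level of theory is changed?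

Throughout, energies are given in electronic energy at ωB97M-V/def2-TZVP//B3LYP-D3(BJ)/def2-SVP in the gas phase and a barrier is counted from the separated molecules, unless something else is named. The calculation gives a barrier of 16.5 kcal/mol in electronic energy above the separated molecules at ωB97M-V/def2-TZVP//B3LYP-D3(BJ)/def2-SVP in the gas phase. The first kind of energy beside it carries the zero-point term, with a barrier of 17.2 kcal/mol in electronic energy with zero-point energy above the separated molecules at ωB97M-V/def2-TZVP//B3LYP-D3(BJ)/def2-SVP in the gas phase. Enthalpy comes next, with a barrier of 16.8 kcal/mol in enthalpy above the separated molecules at ωB97M-V/def2-TZVP//B3LYP-D3(BJ)/def2-SVP in the gas phase. Free energy is the following kind, and for it the saddle point shows a barrier of 30.8 kcal/mol in free energy (harmonic, 1 atm) above the separated molecules at ωB97M-V/def2-TZVP//B3LYP-D3(BJ)/def2-SVP in the gas phase. A different treatment of the low modes brings a barrier of 31.3 kcal/mol in free energy (low modes after Grimme, 1 atm) above the separated molecules at ωB97M-V/def2-TZVP//B3LYP-D3(BJ)/def2-SVP in the gas phase. The standard state of a dissolved species is the fixed reference concentration to which its free energy refers. Passing to that reference gives a barrier of 28.9 kcal/mol in free energy (harmonic, 1 M) above the separated molecules at ωB97M-V/def2-TZVP//B3LYP-D3(BJ)/def2-SVP in the gas phase. Keeping that reference and returning to the other treatment of the low modes gives a barrier of 29.4 kcal/mol in free energy (low modes after Grimme, 1 M) above the separated molecules at ωB97M-V/def2-TZVP//B3LYP-D3(BJ)/def2-SVP in the gas phase.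

Now the kind of energy returns to the electronic one, the geometries stay fixed, and the level of theory changes. Side by side, the barrier in electronic energy above the separated molecules in the gas phase, always with the saddle point and the minima on both sides as optimised at B3LYP-D3(BJ)/def2-SVP, comes to 11.0 kcal/mol at B3LYP-D3(BJ)/def2-SVP, 14.0 kcal/mol at B3LYP-D3(BJ)/def2-TZVP, 16.9 kcal/mol at M06-2X/6-311+G(d,p), 14.6 kcal/mol at PBE0-D3(BJ)/def2-TZVP and 16.5 kcal/mol at ωB97M-V/def2-TZVP. For the same functional with the bigger basis, going from B3LYP-D3(BJ)/def2-SVP to B3LYP-D3(BJ)/def2-TZVP//B3LYP-D3(BJ)/def2-SVP, in electronic energy in the gas phase, raises the barrier, counted from the separated molecules, by 3.0 kcal/mol. For the second comparison, going from B3LYP-D3(BJ)/def2-SVP to M06-2X/6-311+G(d,p)//B3LYP-D3(BJ)/def2-SVP, in electronic energy in the gas phase, raises the barrier, counted from the separated molecules, by 5.9 kcal/mol. For the third, going from B3LYP-D3(BJ)/def2-SVP to PBE0-D3(BJ)/def2-TZVP//B3LYP-D3(BJ)/def2-SVP, in electronic energy in the gas phase, raises the barrier, counted from the separated molecules, by 3.6 kcal/mol.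

The path ends at `CSc1onc(-c2ccccc2Cl)c1C`. The step has a reaction energy that comes to -68.1 kcal/mol in electronic energy between the minima at the two ends of the path at B3LYP-D3(BJ)/def2-SVP in the gas phase. The same step has a reaction energy that comes to -75.1 kcal/mol in electronic energy between the minima at the two ends of the path at ωB97M-V/def2-TZVP//B3LYP-D3(BJ)/def2-SVP in the gas phase.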